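`C[C:8](/[CH:4]=[N:7]/c1ccc(-c2ncco2)cc1)=[N+:5]=[N-:6]`

Look at N7 and N6 in `C[C:8](/[CH:4]=[N:7]/c1ccc(-c2ncco2)cc1)=[N+:5]=[N-:6]>>C[c:8]1[cH:4][n:7](-c2ccc(-c3ncco3)cc2)[n:6][n:5]1`: which bond has to be made between them, and which bonds have to be broken? As drawn, from left to right, this step is a ring closure of an alpha-diazoimine to a 1,2,3-triazole. You have one molecule on each side, and the two sides hold the same atoms. Take the left side. It is an open chain, and you can follow it from end to end: N6, N5, C8, C4, N7. N6 and N5 are the two nitrogens of the diazo group, with the formal minus charge on N6 and the formal plus charge on N5. C4 and N7 make up the imine, drawn with N7-C4 as a double bond. Where does the chain close? Between its two ends: N7-N6 is the new bond, and it is the one bond that forms. What has to break? No bond between two atoms is lost outright. Now the right side. It is a triazole, a five-membered ring of three adjacent nitrogens and two carbons, and it carries no formal charges. Written with alternating bonds, N7-C4 and C8-N5 each drop to a single bond and C4-C8 rises to a double bond. And what sits at the reacting atoms? C8 bears a methyl group, C4 a hydrogen, and N7 a phenyl ring. That ring holds, para to N7, an oxazole ring joined through the carbon between its oxygen and its nitrogen. A reaction energy here is the product side's energy less the reactant side's, taken between the minima at the two ends of the path; everything here is at B3LYP-D3(BJ)/def2-SVP in the gas phase, the geometries and harmonic frequencies too; throughout this class one molecule becomes another. This step's reaction energy: -20.5 kcal/mol in electronic energy, -18.4 kcal/mol with zero-point energy; the correction is +2.1 kcal/mol. Zero-point energy is what vibrations hold even at absolute zero; the number of molecules stays the same, so no free motion is traded for vibration: the correction comes from vibrations that have grown stiffer or softer. Over all 550 computed steps in which one molecule becomes another, whatever their class, none larger than 23 non-hydrogen atoms, the corrections centre on a median of +0.3 kcal/mol, with four in five between -1.0 kcal/mol and +2.1 kcal/mol; a step of an unknown class can go by its electronic reaction energy alone, give or take 1.8 kcal/mol. Counting this class alone, 38 steps give a median correction of +2.0 kcal/mol, four in five between +2.0 kcal/mol and +2.2 kcal/mol; the step told here stands inside that range. To estimate the reaction energy with zero-point energy of a further step of this class, add 2.0 kcal/mol to its electronic reaction energy and allow 0.2 kcal/mol (how far that range reaches from its median); neither margin says how accurate a reaction energy is at this level: each measures the spread of the correction. On this step the coarser rule adds nothing: -20.5 kcal/mol against -18.4 kcal/mol computed, 2.1 kcal/mol apart, outside the coarser rule's margin of 1.8 kcal/mol. By the class's median, -20.5 kcal/mol plus 2.0 kcal/mol, the estimate for this step is -18.5 kcal/mol: a gap of 0.1 kcal/mol to the computed -18.4 kcal/mol, inside the class's margin of 0.2 kcal/mol; on this step the class's rule is the closer of the two.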